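`CC(=O)OC[C:4](=[O:2])[CH:8]=[C:9]=[O:1].[CH:3]#[CH:10]>>CC(=O)OC[c:4]1[o:2][cH:3][cH:10][c:9](=[O:1])[cH:8]1`

`C[Si](C)(C)[C:4](=[O:2])[CH:8]=[C:9]=[O:1].[CH:3]#[CH:10]>>C[Si](C)(C)[c:4]1[o:2][cH:3][cH:10][c:9](=[O:1])[cH:8]1`

Taken from left to right as drawn, the one reaction is a [4+2] cycloaddition of an alpha-oxoketene with an alkyne to a 4H-pyran-4-one and so is the other.

The acetoxymethyl member and the trimethylsilyl member share one set of labelled atoms: on the left-hand side of each stand ethyne, with C3 and C10, and an alpha-oxoketene whose chain runs O2, C4, C8, C9, O1. On the right-hand side of each stands a single molecule with a six-membered ring of O2, C3, C10, C9, C8 and C4. Two bonds are new on the right-hand side: O2-C3 and C9-C10. No pair of atoms bonded on the left-hand side is separated on the right-hand side; what is gone is multiple bonding. O2-C4 drops to a single bond, C8-C9 drops to a single bond, and the triple bond C3-C10 becomes a double bond, while C4-C8 rises to a double bond. The one change from member to member is the group on C4, on both sides of the reaction: an acetoxymethyl group, joined through its methylene carbon, in the acetoxymethyl member, and a trimethylsilyl group, joined through silicon, in the trimethylsilyl member. C4 belongs to neither new bond, stands next to O2, an end of O2-C3, and carries O2-C4 and C4-C8, two bonds whose drawn order changes.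

Reactants and products keep the structures optimised at B3LYP-D3(BJ)/def2-SVP, at whichever level their energy is computed; for both members the reaction energy is taken between the separate, relaxed molecules of the two sides, right-hand side less left-hand side; gas phase and electronic energy are common to the four reaction energies; which member has the lower, that is the more negative, reaction energy is said only for differences above 1.0 kcal/mol.

The acetoxymethyl member's reaction energy at B3LYP-D3(BJ)/def2-SVP amounts to -61.4 kcal/mol, the trimethylsilyl member's to -68.7 kcal/mol; the difference comes to 7.3 kcal/mol, and the lower value belongs to the trimethylsilyl member.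

For the reaction energy at ωB97M-V/def2-TZVP the calculation returns -56.4 kcal/mol for the acetoxymethyl member and -62.5 kcal/mol for the trimethylsilyl member: a difference of 6.1 kcal/mol, and the trimethylsilyl member lies lower.

The difference, the trimethylsilyl member's reaction energy less the acetoxymethyl member's, is itself a reaction energy: that of a formal exchange, the trimethylsilyl member's reaction run forwards and the acetoxymethyl member's run backwards.

Putting ωB97M-V/def2-TZVP in place of B3LYP-D3(BJ)/def2-SVP shifts the acetoxymethyl member's reaction energy by +5.0 kcal/mol and the trimethylsilyl member's by +6.2 kcal/mol: the difference goes from -7.3 kcal/mol to -6.1 kcal/mol, a change of 1.2 kcal/mol.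

For 333 pairs from 229 reactions of the class, a reaction energy shifts by 6.0 kcal/mol in the median, a difference by 0.6 kcal/mol (sizes only); eight in ten differences change by 1.4 kcal/mol at most; for the 217 pairs that can be ranked at B3LYP-D3(BJ)/def2-SVP, the ranking at ωB97M-V/def2-TZVP is the same in 194, reversed in none and too close to call in 23; this pair is part of that count.

If the pair is a new one of this class, the difference at B3LYP-D3(BJ)/def2-SVP is kept as the estimate at ωB97M-V/def2-TZVP, with 1.4 kcal/mol either way covering eight cases out of ten; of the 217 ranked pairs the ranking survives in 194; single reaction energies are shifted at least twice as much, 6.0 kcal/mol against 0.6 kcal/mol in the median; what is measured is the change of level, not the error of either level.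

In this pair the difference changes by 1.2 kcal/mol, within the rule's 1.4 kcal/mol; the trimethylsilyl member stays the lower member, at B3LYP-D3(BJ)/def2-SVP and at ωB97M-V/def2-TZVP.

How often such an estimate holds was counted on some computed cases of the class; for further cases it may hold less often.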